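How high is the barrier of this step, given that one saddle point can be quoted as several different numbers?

Let us take it slowly, starting from the drawing: `CC(C)[S@@:5](=[O:4])[S:2][CH2:8]c1ccc(Br)cc1>>CC(C)[S:5][OH:4].Brc1ccc([CH:8]=[S:2])cc1`. S5 carries the isopropyl group and the oxygen O4, and it is joined to S2. S2 is joined to C8, and C8 carries the bromophenyl ring and the hydrogen H8. As drawn, from left to right, this step is a syn elimination of a thiosulfinate over five centres, giving a thiocarbonyl compound and a sulfenic acid. The H8-O4 bond forms, while the H8-C8 and S2-S5 bonds break. C8-S2 rises to a double bond, and S5-O4 drops to a single bond. The reacting atoms form a ring of five atoms at the transition state.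

What height should we look for? The forecaster reasoned that the sulfur-sulfur bond next to the sulfinyl group would be weak. It expected that breaking this bond along with the hydrogen shift would cost less. The forecaster thought that conjugation with the bromophenyl ring should help the transition state. The forecaster argued that the step would give up strong sulfinyl double-bond character. It reasoned that the thioaldehyde would be poorly stabilized even with conjugation. The forecaster thought the sulfenic acid would be small compensation, so it expected the step to be uphill.

Now we need a convention for the numbers. Unless something else is named, an energy here is an electronic energy at ωB97M-V/def2-TZVP on geometries from B3LYP-D3(BJ)/def2-SVP in the gas phase and a barrier is counted from the reactant at its lowest located minimum. The calculation finds a 26.6 kcal/mol barrier at ωB97M-V/def2-TZVP//B3LYP-D3(BJ)/def2-SVP in the gas phase, in electronic energy, above the reactant at its lowest located minimum. The blind forecast of 28.0 kcal/mol for the barrier in electronic energy above the reactant at its lowest located minimum at ωB97M-V/def2-TZVP//B3LYP-D3(BJ)/def2-SVP in the gas phase turned out 1.4 kcal/mol too high, which counts as a hit.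

That is the bare electronic figure, so let us go through the other kinds of energy. Zero-point energy is the vibrational energy that a molecule keeps even in its lowest state. With that term included, the saddle point stands at a 23.2 kcal/mol barrier at ωB97M-V/def2-TZVP//B3LYP-D3(BJ)/def2-SVP in the gas phase, in electronic energy with zero-point energy, above the reactant at its lowest located minimum. Enthalpy comes next, with a 22.9 kcal/mol barrier at ωB97M-V/def2-TZVP//B3LYP-D3(BJ)/def2-SVP in the gas phase, in enthalpy, above the reactant at its lowest located minimum. Free energy brings a 23.7 kcal/mol barrier at ωB97M-V/def2-TZVP//B3LYP-D3(BJ)/def2-SVP in the gas phase, in free energy (harmonic, 1 atm), above the reactant at its lowest located minimum. A change of standard state leaves a 23.7 kcal/mol barrier at ωB97M-V/def2-TZVP//B3LYP-D3(BJ)/def2-SVP in the gas phase, in free energy (harmonic, 1 M), above the reactant at its lowest located minimum. The treatment of low modes yields a 23.6 kcal/mol barrier at ωB97M-V/def2-TZVP//B3LYP-D3(BJ)/def2-SVP in the gas phase, in free energy (low modes after Grimme, 1 atm), above the reactant at its lowest located minimum. Its counterpart in the other standard state is a 23.6 kcal/mol barrier at ωB97M-V/def2-TZVP//B3LYP-D3(BJ)/def2-SVP in the gas phase, in free energy (low modes after Grimme, 1 M), above the reactant at its lowest located minimum.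

Now the method changes while the geometries stay, and the barrier in electronic energy above the reactant at its lowest located minimum in the gas phase, always with the saddle point and the minima on both sides as optimised at B3LYP-D3(BJ)/def2-SVP, comes to 15.5 kcal/mol at B3LYP-D3(BJ)/def2-SVP, 18.1 kcal/mol at B3LYP/6-31G(d), 23.0 kcal/mol at B3LYP-D3(BJ)/def2-TZVP, 20.8 kcal/mol at M06-2X/6-31G(d) and 26.6 kcal/mol at ωB97M-V/def2-TZVP. Each can be set beside the level of the geometry. With B3LYP-D3(BJ)/def2-SVP as the reference, B3LYP/6-31G(d)//B3LYP-D3(BJ)/def2-SVP gives a barrier, counted from the reactant at its lowest located minimum, that is 2.6 kcal/mol higher, in electronic energy in the gas phase. Likewise, with B3LYP-D3(BJ)/def2-SVP as the reference, M06-2X/6-31G(d)//B3LYP-D3(BJ)/def2-SVP gives a barrier, counted from the reactant at its lowest located minimum, that is 5.3 kcal/mol higher, in electronic energy in the gas phase. Then, with B3LYP-D3(BJ)/def2-SVP as the reference, B3LYP-D3(BJ)/def2-TZVP//B3LYP-D3(BJ)/def2-SVP gives a barrier, counted from the reactant at its lowest located minimum, that is 7.5 kcal/mol higher, in electronic energy in the gas phase.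

The continuum models come last. At B3LYP-D3(BJ)/def2-SVP, in electronic energy, a conductor-like polarizable continuum model of acetonitrile in place of the gas phase moves the barrier, counted from the reactant at its lowest located minimum, by 0.1 kcal/mol: the two values count as about the same. Next, at B3LYP-D3(BJ)/def2-SVP, in electronic energy, the SMD (solvation model based on density) continuum model of acetonitrile in place of the gas phase moves the barrier, counted from the reactant at its lowest located minimum, by 0.5 kcal/mol: the two values count as about the same. Then, at B3LYP-D3(BJ)/def2-SVP, in electronic energy, a conductor-like polarizable continuum model of toluene in place of the gas phase moves the barrier, counted from the reactant at its lowest located minimum, by 0.1 kcal/mol: the two values count as about the same. Finally, at B3LYP-D3(BJ)/def2-SVP, in electronic energy, the SMD (solvation model based on density) continuum model of toluene in place of the gas phase moves the barrier, counted from the reactant at its lowest located minimum, by 0.5 kcal/mol: the two values count as about the same.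

So where does the step lead? The path closes with a reaction energy of 15.0 kcal/mol at ωB97M-V/def2-TZVP//B3LYP-D3(BJ)/def2-SVP in the gas phase, in electronic energy, between the minima at the two ends of the path. It also shows a reaction energy of 4.9 kcal/mol at B3LYP-D3(BJ)/def2-SVP in the gas phase, in electronic energy, between the minima at the two ends of the path. The step carries a reaction energy of 20.4 kcal/mol at ωB97M-V/def2-TZVP//B3LYP-D3(BJ)/def2-SVP in the gas phase, in electronic energy, between the separate, relaxed molecules of the two sides. The blind forecast of 14.0 kcal/mol for the reaction energy in electronic energy between the separate, relaxed molecules of the two sides at ωB97M-V/def2-TZVP//B3LYP-D3(BJ)/def2-SVP in the gas phase turned out 6.4 kcal/mol too low.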